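On the left of `O/[N:9]=[C:6](/O)[C:5](=[O:2])[NH2:4]>>O[N:9]([C:6](O)=[C:5]=[O:2])[NH2:4]`, C5 carries the carbonyl oxygen O2 and the amino nitrogen N4, the two of them making up a primary amide group, and the neighbouring C6 carries a hydroxyl group and a double bond to N9, which bears a second hydroxyl group. The class of this step gathers steps that start from one molecule, drawn from a public data set and recomputed alike, in each of which, as here, a nitrogen-nitrogen bond forms, a carbon-nitrogen bond breaks, a carbon-carbon single bond becomes a double bond and a carbon-nitrogen double bond becomes a single bond. For the class it counts which bonds change and which of them share an atom, nothing else in the molecule; no member has more than 9 non-hydrogen atoms. Reactant and product are isomers, each with seven non-hydrogen atoms. The atom that changes partner is the amino nitrogen N4: it starts on the carbonyl carbon C5 and ends on N9, two bonds away along the chain. C5-N4 breaks and N4-N9 forms. C6-N9 drops to a single bond, and C6-C5 rises to a double bond. Four of the five labelled atoms form a ring at the saddle point, and the other labelled atom lies outside it. The product is a ketene: C5 now bears only C6 and O2, each by a double bond, and C6 bears its hydroxyl group. N9 now holds three single bonds, to C6, to its hydroxyl oxygen and to the amino group, and that new nitrogen-nitrogen link makes the product a substituted hydrazine. Both barriers are electronic energies in the gas phase, counted from the minimum at the reactant end of the path, on geometries from B3LYP-D3(BJ)/def2-SVP. At M06-2X/def2-TZVP this step's barrier is 98.7 kcal/mol, at ωB97M-V/def2-TZVP 96.4 kcal/mol: a move by -2.3 kcal/mol. Its class, 67 steps computed alike, has a median of -1.4 kcal/mol for that change, with eight of ten from -2.2 kcal/mol to -0.8 kcal/mol: this step lies under the lower end of that span. Add the class's median to a barrier at M06-2X/def2-TZVP: in eight of ten or more of these steps the sum lay within 0.8 kcal/mol of the barrier at ωB97M-V/def2-TZVP; on a next step of the class allow for as much. If nothing is added, this step's barrier at M06-2X/def2-TZVP is 2.3 kcal/mol off the one at ωB97M-V/def2-TZVP; with the median added the sum reads 97.3 kcal/mol and misses by 0.9 kcal/mol: outside the allowance. This step is one of the 67 steps counted.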